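How high is the barrier in this molecule? Turn to the drawing.

`Fc1cccc(F)[c:3]1[CH:4]1[CH2:2][CH2:6][N:7](Cc2ccn3c(CC4CC4)nnc3c2C(F)(F)F)[CH2:1][CH2:5]1`

Walk round the saturated ring first: C4 bonds to C2 and C5, C2 bonds to C6, C5 bonds to C1, and C6 and C1 each bond to N7. That ring is the moving part, C2-C6-N7-C1-C5-C4. On C4 you find C3, a carbon of a phenyl ring that carries a fluorine on each side of it. On N7 you find a methylene, and that methylene leads to a fused bicyclic heteroaromatic bearing a cyclopropylmethyl group and a trifluoromethyl group. The motion is a piperidine ring moving out of its chair. C3 on C4 is equatorial in the starting chair. The ring sets out as a chair and finishes as a twist-boat. Energies and structures were taken from the neural network potential OrbMol v2.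

Working from the drawing alone, the forecaster read an ordinary chair with every torsion staggered and took a saturated carbocycle as the baseline. The nitrogen at N7 was thought to soften the torsions around its bonds and to let its pyramid flatten or invert, which might trim both energies a little. The difluorophenyl group seemed able to stay pseudo-equatorial, yet eclipsing at C4 was expected to press C2 and C5 against the ortho fluorines and add a touch to the barrier. The group on N7 sat far from C4 and could swing freely, and the forecaster gave it little weight. Contact across the ring between C4 and N7 looked easy to relieve by twisting, and dispersion between the aromatic groups seemed unlikely to matter. The forecaster therefore settled on a nearly standard profile.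

What did the calculation find? Numbers mean gas-phase electronic energy, counted from the starting minimum. Your ring makes a climb of 11.4 kcal/mol to the saddle point. The path was followed from one starting conformer. The forecast of 10.5 kcal/mol for the barrier came out 0.9 kcal/mol too low. And the far end of this step? The second minimum sits 5.7 kcal/mol above the first. The guess of 5.5 kcal/mol for end minus start proved 0.2 kcal/mol too low. The ring then pays 5.7 kcal/mol for the reverse step. The potential imitates ωB97M-V in def2-TZVPD. How does the ring's shape travel along the path? The ring's puckering amplitude goes from 0.53 Å in the chair to 0.50 Å at the saddle and to 0.73 Å in the twist-boat. What happens at the nitrogen? The sum of the three bond angles at N7 moves from about 350° through 352° at the transition state to about 345°. This is the first leg of a ring inversion; the way on to the other chair was not computed.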